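Reading this as a synthetic chemist, I start with what the forecaster had on the desk: the structures, the bonds that change, the level, the medium and the question. It could see the two molecules and how they join, but it could not see a single energy, distance or charge from the calculation. The reaction, with its reacting atoms labelled, is `[CH2:7]=[N+:5]=[N-:8].CC(=O)c1ccc([C:6]#[C:1]C)cc1>>CC(=O)c1ccc([C:6]2=[C:1](C)[CH2:7][N:5]=[N:8]2)cc1`. The step drawn here, read from left to right, is a 1,3-dipolar cycloaddition of a diazo compound to an alkyne. Partner A is `[CH2:7]=[N+:5]=[N-:8]`, which bears N5, C7 and N8, and partner B is `C[C:1]#[C:6]c1ccc(C(C)=O)cc1`, which bears C1 and C6.

Start with the drawing. In partner A the chain runs C7, N5, N8, with C7 as the methylene end and N8 as the terminal nitrogen. In partner B, C1 carries a methyl group and C6 carries the benzene ring, and an acetyl group stands para on that ring. Two bonds form, C7-C1 and N8-C6. The product carries a five-membered ring, with its aryl group and its methyl group on neighbouring carbons. C7-N5 drops to a single bond. C1-C6 is drawn as a triple bond in partner B and as a double bond in the product.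

The forecaster pictured C7 as the more nucleophilic end of partner A, and it reasoned that C7 would lead the attack on C1. From that the forecaster expected C7-C1 to be the shorter of the two new bonds at the transition state, with N8-C6 notably longer. The forecaster argued that the methyl group on C1 should raise the barrier, and it argued that the acetyl group should offset part of that rise. The forecaster assumed that partner A would pay a small penalty for distortion. The forecaster concluded that these effects would net out to a single figure for the barrier above the complex of the two partners. The forecaster reasoned that the transition state should be early since the step should be strongly exothermic and the forming bonds should stay long.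

Now the structures from the calculation, beginning with the new bond between the two carbons. The optimised saddle point has a C7-C1 distance of 2.15 Å at the transition state. The forecast of 2.22 Å for C7-C1 proved 0.07 Å too long, which counts as a hit. For the carbon-nitrogen bond the same structure has an N8-C6 distance of 2.51 Å. The forecast of 2.55 Å for N8-C6 proved 0.04 Å too long, which counts as a hit. Once the ring is closed, the structure shows a C7-C1 distance of 1.49 Å at the product end of the path and an N8-C6 distance of 1.44 Å.

Distances tell one part of the story, and bond orders tell another; here bond orders are Wiberg bond orders in the IAO basis and charges are IAO charges, at B3LYP-D3(BJ)/def2-SVP. The saddle point carries a C7-C1 bond order of 0.35 at the transition state and an N8-C6 bond order of 0.19. The bonds already present in the partners stand at a C7-N5 bond order of 1.30, a C1-C6 bond order of 2.43 and an N5-N8 bond order of 2.34. C7-C1 has made 34% of its change in bond order, and N8-C6 has made 17% of its change in bond order. The two forming bonds have made 25% of their change in bond order on average, with a synchronicity of 0.68 at the transition state. The blind forecast that the transition state would be early holds: the saddle point is early. As for the sequence of events, along the path C7-C1 changes before N8-C6, and along the path the bonds change in one stage.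

Next come the orbitals of the separate partners. Partner A has the HOMO of partner A at -6.1 eV at B3LYP-D3(BJ)/def2-SVP and the LUMO of partner A at -1.4 eV at B3LYP-D3(BJ)/def2-SVP. Partner B has the HOMO of partner B at -6.5 eV at B3LYP-D3(BJ)/def2-SVP and the LUMO of partner B at -1.9 eV at B3LYP-D3(BJ)/def2-SVP. The gap from the HOMO of partner A to the LUMO of partner B at B3LYP-D3(BJ)/def2-SVP, 4.2 eV, is smaller than the gap from the HOMO of partner B to the LUMO of partner A at B3LYP-D3(BJ)/def2-SVP, 5.1 eV.

The charges on the four atoms that join up are worth following along the path. C7 carries -0.42 e on C7 at the reactant end of the path and then -0.28 e on C7 at the transition state. N8 carries -0.16 e on N8 at the reactant end of the path and then -0.07 e on N8 at the transition state. C1 carries -0.03 e on C1 at the reactant end of the path and then -0.04 e on C1 at the transition state. C6 carries -0.08 e on C6 at the reactant end of the path and then -0.10 e on C6 at the transition state.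

That leaves the energy of the step, which is what a chemist planning the reaction asks about.
What follows is enthalpy at M06-2X/def2-TZVP on geometries from B3LYP-D3(BJ)/def2-SVP in the gas phase, with each barrier counted from the complex of the two partners, wherever nothing else is named. Over the whole step the calculation gives a reaction energy of -44.7 kcal/mol in enthalpy between the minima at the two ends of the path at M06-2X/def2-TZVP//B3LYP-D3(BJ)/def2-SVP in the gas phase. Two continuum models of solvent come next. The barrier, counted from the complex of the two partners, falls by 1.8 kcal/mol on the way from the gas phase into the SMD (solvation model based on density) continuum model of acetonitrile, at B3LYP-D3(BJ)/def2-SVP, in electronic energy. The barrier, counted from the complex of the two partners, moves by 0.6 kcal/mol on the way from the gas phase into the SMD (solvation model based on density) continuum model of toluene, at B3LYP-D3(BJ)/def2-SVP, in electronic energy: the two values count as about the same. Then the height itself: keeping the structures of the saddle point and of the minima on both sides as B3LYP-D3(BJ)/def2-SVP gave them, the barrier in enthalpy above the complex of the two partners in the gas phase is 19.0 kcal/mol at B3LYP-D3(BJ)/def2-SVP, 17.6 kcal/mol at B3LYP-D3(BJ)/6-31G(d), 18.4 kcal/mol at PBE0-D3(BJ)/def2-TZVP, 22.0 kcal/mol at ωB97X-D/def2-SVP and 22.5 kcal/mol at M06-2X/def2-TZVP. The blind forecast of 17.0 kcal/mol for the barrier in enthalpy above the complex of the two partners at M06-2X/def2-TZVP//B3LYP-D3(BJ)/def2-SVP in the gas phase proved 5.5 kcal/mol too low.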